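`FC(F)(F)[C:6]#[N+:7][O-:5].COC(=O)[C:9](Br)=[CH2:8]`

Student: Which number is actually the barrier of this step?

Tutor: Look at the ring of atoms in which the bonds change: O5, N7, C6, C8 and C9, five atoms at the transition state. The step as drawn is `FC(F)(F)[C:6]#[N+:7][O-:5].COC(=O)[C:9](Br)=[CH2:8]>>COC(=O)[C@:9]1(Br)[O:5][N:7]=[C:6](C(F)(F)F)[CH2:8]1`.

As drawn, from left to right, this step is a 1,3-dipolar cycloaddition of a nitrile oxide to an alkene.

In `[O-:5][N+:7]#[C:6]C(F)(F)F`, C6 carries the trifluoromethyl group and N7 carries O5. In `[CH2:8]=[C:9](Br)C(=O)OC`, C9 carries the bromine and the ester group, and C8 is the methylene end. C6-C8 forms and O5-C9 forms, and these two new bonds close the ring. C6-N7 drops to a double bond, and C8-C9 drops to a single bond.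

Now your question. How high is the saddle point of this step? How many numbers can carry that name, and which way does each new kind of energy move it? Every number that comes now belongs to one and the same saddle point.

We need a convention to begin with: energies are given in electronic energy at ωB97M-V/def2-TZVP//B3LYP-D3(BJ)/def2-SVP in the gas phase, unless something else is named, and a barrier is counted from the separated molecules. On that footing the step has a barrier of 9.8 kcal/mol in electronic energy above the separated molecules at ωB97M-V/def2-TZVP//B3LYP-D3(BJ)/def2-SVP in the gas phase.

Zero-point energy is the next thing to include. The step then shows a barrier of 10.3 kcal/mol in electronic energy with zero-point energy above the separated molecules at ωB97M-V/def2-TZVP//B3LYP-D3(BJ)/def2-SVP in the gas phase.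

Next in line, the step carries a barrier of 10.0 kcal/mol in enthalpy above the separated molecules at ωB97M-V/def2-TZVP//B3LYP-D3(BJ)/def2-SVP in the gas phase.

Then comes the free energy of activation, which is the free energy of the transition state minus that of the starting molecules. The step now faces a barrier of 23.5 kcal/mol in free energy (harmonic, 1 atm) above the separated molecules at ωB97M-V/def2-TZVP//B3LYP-D3(BJ)/def2-SVP in the gas phase. Going from electronic energy to free energy (harmonic, 1 atm) at B3LYP-D3(BJ)/def2-SVP in the gas phase raises the barrier, counted from the separated molecules, by 13.7 kcal/mol.

The treatment of the low modes is the next choice. Applied to this step, it gives a barrier of 23.8 kcal/mol in free energy (low modes after Grimme, 1 atm) above the separated molecules at ωB97M-V/def2-TZVP//B3LYP-D3(BJ)/def2-SVP in the gas phase.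

The standard state is the last choice, and it gives two further numbers for this saddle point. One is a barrier of 21.6 kcal/mol in free energy (harmonic, 1 M) above the separated molecules at ωB97M-V/def2-TZVP//B3LYP-D3(BJ)/def2-SVP in the gas phase. The other is a barrier of 21.9 kcal/mol in free energy (low modes after Grimme, 1 M) above the separated molecules at ωB97M-V/def2-TZVP//B3LYP-D3(BJ)/def2-SVP in the gas phase.

Where does the step lead? It ends in the closed five-membered ring of `COC(=O)[C@@]1(Br)CC(C(F)(F)F)=NO1`. The path to that ring has a reaction energy in electronic energy between the minima at the two ends of the path at B3LYP-D3(BJ)/def2-SVP in the gas phase that comes to -39.6 kcal/mol. The calculation also assigns it a reaction energy in electronic energy between the minima at the two ends of the path at ωB97M-V/def2-TZVP//B3LYP-D3(BJ)/def2-SVP in the gas phase that comes to -50.1 kcal/mol.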